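I start with the two partners as drawn: `[CH:8]#[N+:1][NH-:7]` and `COC[C:4](C)=[CH2:3]`. The three-atom partner runs C8, N1, N7. C8 is a terminal carbon with one hydrogen. N1 carries the formal positive charge, N7 the formal negative charge and one hydrogen. In the alkene, C3 is a plain methylene end. C4 bears a methyl group and a methoxymethyl group.

I compare with the product, `COC[C@@:4]1(C)[CH:8]=[N:1][NH:7][CH2:3]1`. The C8-C4 bond forms. The N7-C3 bond forms. C4-C3 drops to a single bond, and C8-N1 drops from a triple to a double bond. The product ring has five members, and C4 now has four carbon neighbours. At the saddle point the reacting atoms form a ring of five atoms.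

How high is the climb? And counted from where? I fix my convention before any number: energies are given in electronic energy at ωB97M-V/def2-TZVP//B3LYP-D3(BJ)/def2-SVP in the gas phase, unless something else is named, and a barrier is counted from the separated molecules.

With that settled, the calculation gives a barrier of 8.4 kcal/mol in electronic energy above the separated molecules at ωB97M-V/def2-TZVP//B3LYP-D3(BJ)/def2-SVP in the gas phase.

There are two molecules here, and that leaves a second starting point to ask about. What does the same saddle point cost from there? Here I find a barrier of 14.1 kcal/mol in electronic energy above the complex of the two partners at ωB97M-V/def2-TZVP//B3LYP-D3(BJ)/def2-SVP in the gas phase.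

How far apart do the two zeros lie at the level of the geometry itself? There, counted from the complex of the two partners the barrier in electronic energy at B3LYP-D3(BJ)/def2-SVP in the gas phase is 8.2 kcal/mol higher than counted from the separated molecules. One caution: in a basis of this size each partner borrows the other's basis functions once the two are close, which lowers the complex and the transition state by a few kcal/mol against the separated molecules (basis-set superposition).

Now I keep the geometries and change only the level. Side by side, the barrier in electronic energy above the separated molecules in the gas phase, always with the saddle point and the minima on both sides as optimised at B3LYP-D3(BJ)/def2-SVP, comes to 4.9 kcal/mol at B3LYP-D3(BJ)/def2-SVP, 6.9 kcal/mol at M06-2X/6-311+G(d,p), 4.5 kcal/mol at PBE0-D3(BJ)/def2-SVP, 10.6 kcal/mol at ωB97X-D/def2-TZVP and 8.4 kcal/mol at ωB97M-V/def2-TZVP.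

Next I take each shift against the geometry's own level. One at a time. Set against B3LYP-D3(BJ)/def2-SVP, PBE0-D3(BJ)/def2-SVP//B3LYP-D3(BJ)/def2-SVP moves the barrier, counted from the separated molecules, by 0.5 kcal/mol, which counts as about the same, both in electronic energy in the gas phase. Going on, set against B3LYP-D3(BJ)/def2-SVP, M06-2X/6-311+G(d,p)//B3LYP-D3(BJ)/def2-SVP raises the barrier, counted from the separated molecules, by 2.0 kcal/mol, both in electronic energy in the gas phase. And then, set against B3LYP-D3(BJ)/def2-SVP, ωB97X-D/def2-TZVP//B3LYP-D3(BJ)/def2-SVP raises the barrier, counted from the separated molecules, by 5.7 kcal/mol, both in electronic energy in the gas phase.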